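`[H]/[N:3]=[C:7](\C)[C:2](=[CH2:9])/[CH:8]=[CH:4]\N=C`

A methyl group on C7, the methylene carbon C9 doubly bonded to C2, and on C4 a nitrogen that carries its own doubly bonded methylene group: these stand on or beside the reacting atoms of `[H]/[N:3]=[C:7](\C)[C:2](=[CH2:9])/[CH:8]=[CH:4]\N=C>>C=N[C@@H:4]1[NH+:3]=[C:7](C)[C:2](=[CH2:9])[CH-:8]1`. What changes in this step is this: a carbon-nitrogen bond forms and a carbon-carbon double bond becomes a single bond; the class of this step holds steps that start from one molecule, taken from a public data set and computed anew, that share one pattern of such changes with it. Membership goes by the changing bonds and by which of them share an atom, not by what else the molecule bears; the largest member has 10 non-hydrogen atoms.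

What is the reactant? It is one open, neutral chain with no ring. N3 carries a hydrogen and is doubly bonded to C7. C7 is singly bonded to C2, C2 is singly bonded to C8, and C8 is doubly bonded to C4. C8 and C4 carry one hydrogen each, C9 carries two, and C7 and C2 carry none. N3 and C4 are the two ends of this stretch of five atoms.

Which bonds change as drawn? C4-N3 forms and joins those two ends. C4-C8 drops to a single bond.

What is new in the product? It has a five-membered ring of N3, C7, C2, C8 and C4, closed by the new bond. N3 now bears a formal positive charge and keeps its hydrogen. C8 bears a formal negative charge. C4 is a saturated stereocentre, bonded to N3, C8, its hydrogen and the nitrogen outside the ring.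

Geometries from B3LYP-D3(BJ)/def2-SVP; on them electronic energies in the gas phase, barriers from the minimum at the reactant end of the path.

Between B3LYP/def2-SVP and B3LYP-D3(BJ)/def2-SVP this step's barrier moves by +0.2 kcal/mol: from 40.0 kcal/mol to 40.2 kcal/mol. For that change the class's median is -0.4 kcal/mol over 96 steps computed alike; eight of ten lie between -1.3 kcal/mol and +0.4 kcal/mol; this step lies inside that span. The class's median move is small, -0.4 kcal/mol, so it is the allowance that counts; the barrier at B3LYP-D3(BJ)/def2-SVP of a next step computed alike is estimated by its barrier at B3LYP/def2-SVP with the class's median added, give or take 0.9 kcal/mol: eight of ten or more of the counted steps lay inside. Left as it stands, this step's 40.0 kcal/mol at B3LYP/def2-SVP lies 0.2 kcal/mol from its barrier at B3LYP-D3(BJ)/def2-SVP; the sum with the median, 39.6 kcal/mol, is 0.6 kcal/mol off, within the allowance; on this step the median added makes the miss larger, not smaller. This step is itself among the 96 steps counted.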